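The acetyl member: `CC(=O)/[CH:2]=[N+:6](/C)[O-:5].FC(F)(F)[C:1]#[CH:4]>>CC(=O)[C@@H:2]1[N:6](C)[O:5][CH:4]=[C:1]1C(F)(F)F`

The ethyl member: `CC/[CH:2]=[N+:6](/C)[O-:5].FC(F)(F)[C:1]#[CH:4]>>CC[C@@H:2]1[N:6](C)[O:5][CH:4]=[C:1]1C(F)(F)F`

The two reactions drawn here belong to one class: read from left to right, each is a 1,3-dipolar cycloaddition of a nitrone to an alkyne.

The same in both reactions are the alkyne and the core of the nitrone. The alkyne is a terminal one: C4 bears a hydrogen and C1 bears the trifluoromethyl group. Each nitrone has the C2-N6 double bond, with a formal positive charge on N6 and a formal negative charge on O5; N6 also carries a methyl group, and C2 carries one hydrogen. In the acetyl member and the ethyl member alike, two bonds form: C2-C1 and O5-C4. C2-N6 drops to a single bond, and the C1-C4 triple bond becomes a double bond. The one group that is changed stands directly on C2, an atom that gains a bond: an acetyl group, attached through its carbonyl carbon, in the acetyl member, and an ethyl group, attached through its methylene carbon, in the ethyl member. Each product is a neutral five-membered ring that runs through C2, N6, O5, C4 and C1, with the formal charges gone. The trifluoromethyl group stands on C1, and C2 is a stereocentre bearing its hydrogen and the acetyl or ethyl group.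

Each structure is the one optimised in the gas phase, and the solvent model is laid on it by a single point; every barrier below is an electronic energy at B3LYP-D3(BJ)/def2-SVP; the zero of both barriers is the separated molecules; no lower barrier is named where the two lie within 1.0 kcal/mol.

The acetyl member comes to a barrier of 4.8 kcal/mol in the gas phase, the ethyl member to one of 2.3 kcal/mol; between the two lies a gap of 2.5 kcal/mol, the ethyl member being the lower.

In a conductor-like polarizable continuum model of toluene one finds a barrier of 6.2 kcal/mol for the acetyl member and of 4.1 kcal/mol for the ethyl member: the two lie 2.1 kcal/mol apart, and the ethyl member has the lower barrier.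

Set against the gas phase, the conductor-like model of toluene moves the acetyl member's barrier by +1.4 kcal/mol and the ethyl member's by +1.8 kcal/mol; taken as the ethyl member's barrier less the acetyl member's, the gap is -2.5 kcal/mol in the gas phase and -2.1 kcal/mol in the conductor-like model of toluene, a move of 0.4 kcal/mol.

Across 266 counted pairs of 274 reactions in this class, barriers move by 2.2 kcal/mol in the median, gaps by 0.2 kcal/mol, each taken without its sign; in eight of ten pairs the gap moves by 0.4 kcal/mol at most; 183 of the pairs have a gap that is called in the gas phase: in the conductor-like model of toluene the order is kept in 173 of these, turned round in none and too close to call in 10; this pair is one of those counted.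

Where a further pair of the class comes in, the gap in the conductor-like model of toluene is usually found within 0.4 kcal/mol of the gap in the gas phase; the barriers themselves move at least twice as far: 2.2 kcal/mol in the median against 0.2 kcal/mol; none of these numbers says how accurate the continuum model is.

For this pair the gap's move is 0.4 kcal/mol: within the 0.4 kcal/mol of eight in ten; and the order stands: the lower barrier is the ethyl member's in the gas phase and in the conductor-like model of toluene.

How often such an estimate holds was counted on some computed cases of the class; for further cases it may hold less often.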